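Start with the bonds in this step: `[Pd+:4]<-1([C@@H:1]([CH2:3]c2nc3c(cc2[C@@H]2NN=C(c4cc(cs4)C)C2)ccc(C)c3)C(OC)=O)<-[P:6](C(C)C)(C(C)C)CC[P:5]1(C(C)C)C(C)C>>[PdH+:4]<-1<-2(<-[P:6](C(C)C)(CC[P:5]2(C(C)C)C(C)C)C(C)C)<-[CH:1](=[CH:3]1c1nc2c(ccc(c2)C)cc1[C@@H]1NN=C(c2cc(C)cs2)C1)C(OC)=O` In the drawing Pd4-H3 forms while C3-H3 breaks; C3 joins Pd4 as part of the bound alkene. The drawing shows a beta-hydride elimination at cationic palladium. At the start Pd4 bears bis(diisopropylphosphino)ethane. Both energies and geometries were taken from OrbMol v2, a neural network potential.

Now read the rest of the drawing. P5 and P6 are the two ends of that chelate, and C1 takes the next site on the metal. C1 carries the methyl ester and its own hydrogen. Its neighbour C3 carries H3, a second hydrogen, and a quinoline with a methyl group on its far ring. Next to the quinoline attachment sits a pyrazoline, and that ring bears a methylthiophene. These rings form and break no bond here. The stereocentre at C1 is drawn in the starting form and is gone from the final drawing, while the pyrazoline stereocentre stays.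

The drawing leaves some questions open. Does the metal already touch H3 before it moves? The drawing leaves it out, but at the start H3 and C3 are already held by Pd4, an agostic contact. Which atoms face each other across the metal at each end? At the start C1 stands across Pd4 from P6, at the end the former H3 from P5; forms with the ligands rearranged were not computed. Where do the ester and the quinoline land around the new alkene? The bound alkene ends with its two groups on opposite sides of the double bond.

Now the shape, beginning with the travelling hydrogen. C3-H3 moves from 1.18 Å in the starting form to 1.72 Å at the top of the barrier. At the top of the barrier Pd4-H3 is 1.59 Å, in the final form 1.58 Å. Turn next to the carbon pair. Pd4-C3 is 2.31 Å in the starting form and 2.26 Å at the top of the barrier. Pd4-C1 is 2.18 Å at the top of the barrier, against 2.05 Å in the starting form and 2.28 Å in the final form. C1-C3 goes from 1.50 Å in the starting form to 1.40 Å at the top of the barrier and to 1.37 Å in the final form. Then look at the chelate. Pd4-P6 runs from 2.33 Å in the starting form to 2.27 Å at the top of the barrier and to 2.24 Å in the final form. Pd4-P5 measures 2.33 Å at the top of the barrier, against 2.26 Å in the starting form and 2.37 Å in the final form.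

Now the energetics, and first where they come from. OrbMol v2 approximates ωB97M-V/def2-TZVPD; a small network taught at this level on similar steps corrected the electronic energies. Does a partner ion enter the calculation? The whole is a singly charged cation, treated without a counterion. The measure is gas-phase electronic energy, from the starting minimum. On the way forward the hydrogen transfer crosses a 7.2 kcal/mol barrier. The path began from a single starting conformer. Counted from the start, the final form is 5.4 kcal/mol higher.

Keep these cautions beside the figures. In one direction, forward or back, the barrier is near the error of the method. Zero-point energy is missing from the electronic energies, while a hydrogen moves in this step.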